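On the left of `N#Cc1cccc([C@@H:1]2[CH:8]=[CH:2][O:5]2)c1>>N#Cc1cccc(/[CH:1]=[CH:8]/[CH:2]=[O:5])c1`, C1 carries a phenyl ring and one hydrogen, and that phenyl ring bears a cyano group meta to C1. As drawn, from left to right, this step is a four-electron ring opening of a 2H-oxete.

What is the reactant? Its small ring has four atoms, three carbons and one oxygen, and a phenyl ring hangs on it as a substituent. C1 is the saturated member of that ring and the molecule's stereocentre, bonded to O5, to C8, to the phenyl ring and to hydrogen. C8 and C2 share the ring's double bond and carry one hydrogen each. O5 bridges C2 and C1, which places the oxygen between an alkene carbon on one side and the benzylic carbon on the other.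

Which bonds change? The O5-C1 bond breaks, and that one cut opens the ring. C8-C1 rises to a double bond. C2-C8 drops to a single bond. O5-C2 rises to a double bond. No bond forms between atoms that were apart in the reactant: the chain O5, C2, C8, C1 stays linked. The hydrogens on C1, C8 and C2 stay on their carbons, and the phenyl ring and its cyano group take part in none of the changes.

What is new in the product? The small ring is gone, and an open chain ends in an aldehyde group, with O5 as its carbonyl oxygen and C2 as its carbon. C1 has ceased to be a stereocentre. The new double bond between C1 and C8 is drawn trans, with the phenyl ring on C1 and the aldehyde carbon on C8.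

Geometries from B3LYP-D3(BJ)/def2-SVP; on them electronic energies in the gas phase, barriers from the reactant at its lowest located minimum. From B3LYP-D3(BJ)/def2-SVP to ωB97M-V/def2-TZVP this step's barrier goes from 18.0 kcal/mol to 22.1 kcal/mol: by +4.1 kcal/mol. The class's own record, 206 steps computed alike: a median move of +3.3 kcal/mol, eight of ten from +2.5 kcal/mol to +4.7 kcal/mol: this step lies inside that span. The barrier at B3LYP-D3(BJ)/def2-SVP with the class's median added came within 1.4 kcal/mol of the barrier at ωB97M-V/def2-TZVP in eight of ten or more of these steps: allow for as much on a next step of the class. Held against this step: the sum, 21.3 kcal/mol, lies 0.8 kcal/mol from the barrier at ωB97M-V/def2-TZVP, 22.1 kcal/mol: inside the allowance.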